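Notes to self, starting at the reactant end, with every bond still as drawn. The reactant is `CC1(C)N=[CH:6][CH:5]1[CH:2]=[O:9]`: a four-membered ring holding a nitrogen, with two methyl groups on the ring carbon next to that nitrogen. The nitrogen is double-bonded to C6, C6 is single-bonded to C5, and C5 closes the ring back to the dimethyl carbon. C5 also carries the aldehyde group, carbon C2 and oxygen O9, outside the ring.

The product is `CC1(C)N=[CH:6][O:9][CH:2]=[CH:5]1`, a six-membered ring. Reading the two drawings against each other gives the list of changes. C6-C5 breaks. C6-O9 forms. C2-C5 rises to a double bond. C2-O9 drops to a single bond. So C6 leaves C5 and ends up on the aldehyde oxygen, and the atoms C2 and O9 are taken into the ring between C5 and C6. The double bond from nitrogen to C6 is drawn the same on both sides. The reacting atoms C6, C5, C2 and O9 make up a ring of four atoms at the transition state.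

Questions to carry along the path. How is the change spread over C6-C5 and C6-O9: do they go together or one after the other? Where along the path does the transition state lie? How high is the barrier?

Two conventions, so I do not have to look them up again. On the bond measures, the charges are IAO charges and the bond orders are of Wiberg's kind, in the IAO basis. On the energies, unless something else is named, an energy here is an electronic energy at B3LYP-D3(BJ)/def2-SVP in the gas phase, and a barrier is counted from the minimum at the reactant end of the path.

Now walk the path. The thing to watch at each stop is the position of C6 between its old partner C5 and its new partner O9. At the start of the stretch, the calculation finds that at 1% of the stretch of the path in which the bonds change the electronic energy at B3LYP-D3(BJ)/def2-SVP in the gas phase is 15.0 kcal/mol above the minimum at the reactant end of the path, with C6-O9 at 2.38 Å (bond order 0.04), C6-C5 at 1.60 Å (0.94).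

Next stop is near the top of the profile, where the same two distances and bond orders are worth reading side by side. There, at 49% of that stretch the energy is 55.3 kcal/mol, with C6-O9 at 2.09 Å (bond order 0.30), C6-C5 at 2.25 Å (0.23).

Where is the saddle point relative to that stop? In the calculation the transition state comes at 45% of the stretch of the path in which the bonds change.

How high is it? The path's own top corresponds to a 55.7 kcal/mol barrier in electronic energy above the minimum at the reactant end of the path at B3LYP-D3(BJ)/def2-SVP in the gas phase. A single-point energy on the same geometries yields a 59.0 kcal/mol barrier in electronic energy above the minimum at the reactant end of the path at ωB97M-V/def2-TZVP//B3LYP-D3(BJ)/def2-SVP in the gas phase.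

That leaves the question of sequence for the two bonds at C6. Each bond has its own midpoint: C6-C5 reaches half of its change at 35% of the stretch of the path in which the bonds change, and C6-O9 reaches half of its change at 63% of that stretch. As for the sequence, along the path C6-O9 lags behind C6-C5.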